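Question: for the rearrangement `[H]/N=[C:4]1/C[CH:2]1[C:8](C)(C)[CH:3](C)O>>[H]/N=[C:4](/C[CH:2]=[C:8](C)C)[CH:3](C)O`, what would a reader of the structures alone forecast for the barrier and the saddle point, and what does the calculation give?

The forecaster could see the two drawn structures, the list of bonds that change, and the method and medium that were asked for. It could see no energy, no distance and no bond order.

The structures themselves say the following. The reactant `[H]/N=[C:4]1/C[CH:2]1[C:8](C)(C)[CH:3](C)O` holds a three-membered ring in which the imine carbon C4 is bonded to C2. C2 carries the quaternary carbon C8, and C8 carries two methyl groups and the carbon C3, which bears a methyl group and the hydroxyl group. In the product `[H]/N=[C:4](/C[CH:2]=[C:8](C)C)[CH:3](C)O` the three-membered ring is gone. C3-C8 breaks, C4-C2 breaks, C3-C4 forms, and C8-C2 rises to a double bond. The four reacting atoms C4, C2, C8 and C3 make up a ring of four atoms at the transition state.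

The forecaster pictured the step as a shift of the saturated carbon C3 from C8 to C4. It reasoned that the bond of the small ring would play the part that a double bond plays in an ordinary shift of this kind. The forecaster argued that the opening of the small ring should drive the reaction, and it thought that the oxygen lone pair on the hydroxyl group could stabilise positive character on C3. The forecaster judged that the two methyl groups on C8 should help the new alkene. Against this, the forecaster thought that a tetrahedral carbon would move awkwardly over so short an array, and it assumed that C4 would attract the migrating carbon only weakly. From these two sides it expected a barrier that would be high without being extreme. On the geometry, the forecaster reasoned that the new bond C3-C4 should be long at the transition state. It expected C4-C2 to be stretched well beyond a normal bond, with the ring opening somewhat ahead of the new bond. With one bond partly broken and one partly made, the forecaster concluded that the transition state would be central.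

Now the saddle point as the calculation has it. Its geometry shows C3-C8 at 2.47 Å and C4-C2 at 1.52 Å and C3-C4 at 2.05 Å at the transition state. On the two bonds at C4: C4-C2 at the transition state, 1.52 Å, is shorter than C3-C4, 2.05 Å. For what comes next, by bond order is meant the Wiberg bond order in the IAO basis, by charge the IAO charge, at B3LYP-D3(BJ)/def2-SVP on the data set's geometries. The calculation gives C3-C8 with a bond order of 0.27 at the transition state, C4-C2 with a bond order of 0.81 and C3-C4 with a bond order of 0.45. On how far each has come: C3-C8 has made 72% of its change in bond order, and C4-C2 has made 19% of its change in bond order. For the new bond, C3-C4 has made 47% of its change in bond order. So the forecaster's guess that the ring opening would be somewhat ahead of the new bond does not hold. Over all of them, the three forming and breaking bonds have made 46% of their change in bond order on average.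

The energies need a convention: unless something else is named, an energy here is an electronic energy at B3LYP-D3/TZVP in the gas phase, and a barrier is counted from the reactant as the data set optimised it on its own. The RGD1 data set reports no path followed from this saddle point at a DFT level; it assigned the saddle point to this reaction with a trained classifier; the energies, at B3LYP-D3/TZVP, are the set's own, and the bond orders and charges are ours, at B3LYP-D3(BJ)/def2-SVP on the set's geometries. The data set lists this step in the opposite direction: the side told here as the reactant is the one that it lists as the product, and the barrier told here is counted from the data set's own energies of the saddle point and of that side. The calculation gives a 77.2 kcal/mol barrier in electronic energy at B3LYP-D3/TZVP in the gas phase (above the reactant as the data set optimised it on its own). For the two sides it gives a reaction energy in electronic energy at B3LYP-D3/TZVP in the gas phase (between the molecules of the two sides, each as the data set optimised it on its own) that comes to -23.0 kcal/mol. The way back has a reverse barrier of 100.2 kcal/mol in electronic energy at B3LYP-D3/TZVP in the gas phase (above the product as the data set optimised it on its own).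

The verdicts, item by item. On the barrier: the blind forecast of 38.0 kcal/mol for the barrier in electronic energy at B3LYP-D3/TZVP in the gas phase (above the reactant as the data set optimised it on its own) was 39.2 kcal/mol too low. On the ring bond: the blind forecast of 2.05 Å for C4-C2 at the transition state was 0.53 Å too long. On the new bond: the forecast of 2.15 Å for C3-C4 was 0.10 Å too long, which counts as a hit. On the position of the saddle point: the blind forecast that the transition state would be central holds: the transition state is central.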